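Question: which bonds change as `CC(C)(C)O[C:4]1=[C:7](C)[O:10][C:8](=[O:2])[C:3]1=[O:5]>>CC(C)(C)O[C:4]([C:7](C)=[O:10])=[C:3]=[O:5].[C-:8]#[O+:2]` runs from left to right, and how far along its path does the saddle point lie, within its class and beside other classes?

The bonds to be broken are O10-C8 and C8-C3, the two ring bonds at C8; the bonds to be made are multiple bonds between atoms that stay joined. As drawn, from left to right, this step is a loss of carbon monoxide from a furan-2,3-dione to an alpha-oxoketene.

The reactant `C[C:7]1=[C:4](OC(C)(C)C)[C:3](=[O:5])[C:8](=[O:2])[O:10]1` is a five-membered ring of C3, C4, C7, O10 and C8. O10 is the one ring oxygen. C8 stands between O10 and C3 and carries O2 outside the ring as a carbonyl group. C3 is the adjacent ring carbon and carries O5 as another carbonyl group, so the two carbonyl carbons are directly bonded. Neither C3 nor C8 bears any other group. C4 and C7 share the carbon-carbon double bond of the ring. C4 is bonded to C3 and bears a tert-butoxy group through its ether oxygen. C7 is bonded to O10 and bears a methyl group. Both substituents of the ring therefore stand on that double bond, each next to an atom at one end of the breaking pair: C4 next to C3, C7 next to O10.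

Breaking O10-C8 and C8-C3 opens the ring and removes C8 with O2 as `[C-:8]#[O+:2]`, carbon monoxide. C8-O2 goes from the double bond drawn in the ring to the triple bond drawn in that small molecule. The fragment left behind is the open chain `C[C:7](=[O:10])[C:4](=[C:3]=[O:5])OC(C)(C)C`, in which O10 stays on C7. O10-C7 rises to a double bond, and C7 with its methyl group becomes an acetyl unit. C4-C7 drops to a single bond. C3-C4 rises to a double bond, and C3, still joined to O5, becomes the central carbon of a ketene unit. C4 keeps the tert-butoxy group and now carries both the acetyl unit and the ketene unit.

Counted from the minimum at the reactant end of the path, the energies are electronic, at B3LYP-D3(BJ)/def2-SVP in the gas phase; how far a bond has come is measured by the share made of its change in Wiberg bond order from end to end of the path. 33.9 kcal/mol up to the saddle point, +24.8 kcal/mol from end to end of the path. The saddle point has O10-C8 at 2.16 Å (bond order 0.20) and C8-C3 at 2.18 Å (bond order 0.28). There the two breaking bonds have come 74% of their way on the mean; in its class, 307 steps computed alike, the median is 68% and eight of ten lie between 66% and 74%: this step lies at the upper edge of that span, within a point of its end. These steps split at their median reaction energy, +19.0 kcal/mol: the less uphill half has its saddle points at a median of 67%, the other half at 72%: in this class the bonds have come less far at the saddle points of the less uphill steps; this step is of the more uphill half. Its class beside two others computed alike, in the order of their median reaction energies; each gives that median and the median of how far the bonds have come at the saddle points: 382 steps of the kind a 1,3-dipolar cycloaddition of a nitrile sulfide to an alkyne: -75.1 kcal/mol, 18%; 38 steps of the kind a concerted [3,3] rearrangement of an O-allylic thiono compound to the S-allylic thiolo compound: -10.3 kcal/mol, 43%; this step's own class, 307 steps: +19.0 kcal/mol, 68%. Over the steps of this step's class the bond in O10-C8's place is the further along at the saddle point in 79 of every 100, the one in C8-C3's place in 0; in 21 the two are level or no call can be made; for this step no call can be made. On a next step of this step's class allow for 6 points to either side of the class's median: eight of ten or more of its steps lie within that; less far the less uphill that next step is. On the same geometries the more reliable ωB97M-V/def2-TZVP gives this step a reaction energy of +17.6 kcal/mol. At ωB97M-V/def2-TZVP the median reaction energy for this step's class would be about +12 kcal/mol in place of +19.0 kcal/mol. At ωB97M-V/def2-TZVP the median reaction energy for the 1,3-dipolar cycloaddition of a nitrile sulfide to an alkyne would be about -83 kcal/mol in place of -75.1 kcal/mol.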